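`CC(C)(C)[C-:6]([N+:1]#[C:7]C)[C:4](C)=[O:9]`

Which bonds have to be made and broken, and among which of the atoms C7, O9, C4, C6 and N1, in `CC(C)(C)[C-:6]([N+:1]#[C:7]C)[C:4](C)=[O:9]>>CC(C)(C)[c:6]1[n:1][c:7](C)[o:9][c:4]1C`?

As drawn, from left to right, this step is a ring closure of a C-acyl nitrile ylide to an oxazole.

What is new on the product side? C7-O9 forms, and it joins the carbon at the nitrile end to the oxygen of the acyl group. It is the one new bond. No pair of atoms bonded on the reactant side comes apart.

Which drawn bonds change their order? C4-O9 drops to a single bond. C6-C4 rises to a double bond. C7-N1 is a triple bond on the reactant side and a double bond on the product side.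

What is each molecule? The reactant is an open chain, O9, C4, C6, N1, C7, with a formal negative charge on C6 and a formal positive charge on N1. The product is an oxazole that carries no formal charge, a five-membered ring with one oxygen and one nitrogen.

What sits at the reacting atoms? C6 carries a tert-butyl group, and C4 and C7 each carry a methyl group.

The geometries come from B3LYP-D3(BJ)/def2-SVP and stay the same at both levels; each reaction energy is taken between the reactant and the product, each at its lowest located minimum; electronic energies in the gas phase are used throughout. For this step the calculation gives a reaction energy of -40.5 kcal/mol at B3LYP-D3(BJ)/def2-SVP and of -49.4 kcal/mol at ωB97M-V/def2-TZVP: the reaction energy shifts by -8.9 kcal/mol. Over 54 counted steps of this class, the same change of level shifts the reaction energy by -7.9 kcal/mol in the median, by -8.7 kcal/mol to -6.6 kcal/mol in eight of ten; this step is among those counted and lies under that span. For a further step in this class, its reaction energy at B3LYP-D3(BJ)/def2-SVP less 7.9 kcal/mol stands for the one at ωB97M-V/def2-TZVP, with a margin of 1.3 kcal/mol, as far as that span reaches from the median; the margin is on the shift between the two levels alone, not on how accurate either level is. This step by the rule: -40.5 kcal/mol less 7.9 kcal/mol comes to -48.4 kcal/mol; at ωB97M-V/def2-TZVP the calculation gives -49.4 kcal/mol; the difference, 1.0 kcal/mol, is inside the margin; if the 7.9 kcal/mol is left out, the gap comes to 8.9 kcal/mol; since the margin is the span's longer side, a step beyond the end nearer the median can still lie inside it.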